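Bonds to make and break in `C[N:6](C)[C:9][CH2:3]C1CCCC1>>C[N:6](C)/[CH:9]=[CH:3]/C1CCCC1`: H3-C9 forms, H3-C3 breaks. The step drawn here, read from left to right, is a 1,2-shift of hydrogen in a singlet carbene. Notes on the left-hand structure. It is one neutral molecule with nine carbons, one nitrogen and seventeen hydrogens, and the right-hand structure holds exactly the same atoms, one molecule on each side. C9 is the carbene carbon: as drawn it has two neighbours, N6 and C3, and carries no hydrogen. N6 is the nitrogen of a dimethylamino group, with two methyl groups and C9 as its three neighbours, and it bears no formal charge. C3 is a methylene carbon. It holds H3, a second hydrogen that carries no label, C9, and a ring carbon of a cyclopentyl group, a saturated ring of five carbons. Nothing in that ring is labelled, and none of its bonds is on my list of changes. The two methyl groups on N6 are off the list as well. H3 sits on C3 on the left and on C9 on the right, and these two carbons are directly bonded on both sides. In the product, C3-C9 rises to a double bond. C9 now bears the former H3, N6 and C3, while C3 bears its unnamed hydrogen and the cyclopentyl group, and the dimethylamino and cyclopentyl groups stand trans across the new double bond as drawn. N6-C9 is drawn as a single line on both sides. B3LYP-D3(BJ)/def2-SVP for energies, geometries and harmonic frequencies alike, an ideal gas at 298.15 K and 1 atm; in this class one molecule passes through the saddle point, and barriers count from the reactant at its lowest located minimum. The Gibbs free energy of activation is the electronic barrier plus the changes in zero-point energy and thermal enthalpy, plus the entropy term, which is minus the temperature times the change in entropy. This reaction's barrier: 28.8 kcal/mol in electronic energy, 26.2 kcal/mol in free energy; the correction is -2.6 kcal/mol. Four in five of 117 counted reactions of the class show a correction from -2.6 kcal/mol to -0.8 kcal/mol, median -1.6 kcal/mol; here it lies at the lower end of that range. What to try on a further reaction of the class: take off 1.6 kcal/mol, allow a margin of 1.0 kcal/mol; at least four cases in five stayed inside that. For this reaction the median correction gives 27.2 kcal/mol, the computed barrier 26.2 kcal/mol: a gap of 1.0 kcal/mol, inside the margin.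

How often such an estimate holds was counted on some computed cases of the class; for further cases it may hold less often.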